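The question is how the ketene and the aldehyde below combine, and how high the barrier of that step is.

The groups can be read off the reaction as drawn, `O=[C:6]=[CH:1]Cl.FC[CH:4]=[O:9]>>O=[C:6]1[C@@H:1](Cl)[C@@H:4](CF)[O:9]1`. Chlorine and one hydrogen sit on C1, the terminal carbon of the ketene. C6, its neighbour, carries the ketene oxygen by a double bond and has a second double bond to C1, with no further group on it. In the aldehyde, C4 bears one hydrogen and a fluoromethyl group, and it is double-bonded to O9. The fluorine thus stands on the carbon next to C4, one atom away from a reacting carbon, while the chlorine stands directly on one.

The product shows what has to happen. C1 is joined to C4 in it and C6 is joined to O9, so two bonds form, C1-C4 and C6-O9. C1-C6 drops to a single bond, and C4-O9 drops to a single bond. The net change is an addition of the carbonyl group of the aldehyde across a double bond of the ketene. The drawn connectivity also gives the orientation: O9 goes to C6, the carbon already bearing oxygen, and C4 goes to C1, the carbon bearing chlorine. The product as drawn is a four-membered ring of three carbons and one oxygen, a beta-lactone. C6 keeps its double bond to the ketene oxygen and is now the carbonyl carbon of the ring ester. C1 holds chlorine, hydrogen, C4 and C6, and C4 holds hydrogen, the fluoromethyl group, C1 and O9, so the product has two stereocentres. Every atom of both reactants is found in the product.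

Energies are electronic, at B3LYP-D3(BJ)/def2-SVP; the barrier is counted from the complex of the two partners; each number in a solvent rests on single points at the gas-phase geometries and is set against the gas phase; 0.5 kcal/mol or less counts as about the same. The calculation finds for this step a barrier of 21.0 kcal/mol in the gas phase. With the conductor-like model, acetonitrile lowers the barrier by 1.2 kcal/mol; toluene lowers it by 0.6 kcal/mol. With SMD, acetonitrile lowers the barrier by 2.1 kcal/mol; toluene lowers it by 1.3 kcal/mol. The two continuum models part most for acetonitrile: SMD gives a barrier 0.9 kcal/mol lower than the conductor-like model. Charges are IAO charges.

The labelled atoms are C1, the ketene carbon bearing chlorine, C6, the carbonyl carbon of the ketene, C4, the aldehyde carbon bearing the fluoromethyl group, and O9, the aldehyde oxygen; at them C1-C4 and C6-O9 form, and C1-C6 and C4-O9 each drop to a single bond. At the transition state the labelled atoms bear about as much charge, signs aside, as at the reactant end of the path. Take 100 steps computed alike whose labelled atoms bear about as much charge, signs aside, at the transition state: acetonitrile in the conductor-like model lowers the barrier in 51 of them, leaves it about the same in 33 and raises it in 16; this step is among the 51 with the lower barrier; in SMD acetonitrile lowers this step's barrier.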